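Look first at what is drawn: `N#Cc1cccc([N:4]=[N+:5]=[N-:2])c1.C[C:7](CC#N)=[CH2:9]>>C[C@:7]1(CC#N)[N:4](c2cccc(C#N)c2)[N:5]=[N:2][CH2:9]1`. The aryl azide `N#Cc1cccc([N:4]=[N+:5]=[N-:2])c1` adds across the double bond of the alkene `[CH2:9]=[C:7](C)CC#N`, and two bonds form, N4-C7 and N2-C9. N4 is the azide nitrogen that carries the aryl ring, and N2 is its far end. C9 is a bare methylene end. C7 carries a methyl group and a cyanomethyl group. The second alkene, `[CH2:9]=[C:7](C)C(=O)C(F)(F)F`, has a trifluoroacetyl group in place of the cyanomethyl group, and the azide stays the same. The change sits directly on C7, an atom that gains a bond.

The forecaster reasoned that the cyanomethyl group would act only inductively across its saturated carbon. It expected that alkene to behave like a simple alkyl-substituted olefin and to be a poor partner for the azide. The forecaster thought the trifluoroacetyl group would conjugate directly with the double bond and pull strongly on it. That pull should leave C9 electron-poor at the spot where N2 would attack. The forecaster expected the trifluoroacetyl alkene to have the lower barrier and put a figure on the gap.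

The setting, unless another is named: electronic energy, ωB97M-V/def2-TZVP//B3LYP-D3(BJ)/def2-SVP, the gas phase, with a barrier measured from the separated molecules. On the order of the two barriers, the blind forecast that the trifluoroacetyl member would have the lower barrier holds: the barrier in electronic energy above the separated molecules at ωB97M-V/def2-TZVP//B3LYP-D3(BJ)/def2-SVP in the gas phase for the cyanomethyl member, 18.5 kcal/mol, is higher than that for the trifluoroacetyl member, 16.8 kcal/mol. As to the size of the gap, the blind forecast of 5.0 kcal/mol for the gap by which the trifluoroacetyl member would lie below the other, both barriers taken in electronic energy above the separated molecules at ωB97M-V/def2-TZVP//B3LYP-D3(BJ)/def2-SVP in the gas phase, came out 3.3 kcal/mol too large. For the one change on C7, the barrier in electronic energy above the separated molecules at ωB97M-V/def2-TZVP//B3LYP-D3(BJ)/def2-SVP in the gas phase of the cyanomethyl member lies 1.7 kcal/mol above that of the trifluoroacetyl member. On the geometry level alone, the barrier in electronic energy above the separated molecules at B3LYP-D3(BJ)/def2-SVP in the gas phase for the trifluoroacetyl member, 9.5 kcal/mol, is lower than that for the cyanomethyl member, 11.8 kcal/mol.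

Now to each transition state. The bond orders are of Wiberg's kind, in the IAO basis and the charges are IAO charges, at B3LYP-D3(BJ)/def2-SVP. The transition state is early in both members. The group was changed on C7, and the bond to ask about next is N4-C7. The two members are about the same in the share of its change in bond order that N4-C7 has made and the charge on N2, all at the transition state. Then comes N2-C9 at the methylene end, where the share of its change in bond order that N2-C9 has made at the transition state of the cyanomethyl member, 42%, is smaller than that at the transition state of the trifluoroacetyl member, 48%. At the transition state of the trifluoroacetyl member, N4-C7 is less advanced than N2-C9. The step ends in the ring `C[C@@]1(CC#N)CN=NN1c1cccc(C#N)c1` or its trifluoroacetyl counterpart `C[C@]1(C(=O)C(F)(F)F)CN=NN1c1cccc(C#N)c1`, and there the reaction energy in electronic energy between the separate, relaxed molecules of the two sides at ωB97M-V/def2-TZVP//B3LYP-D3(BJ)/def2-SVP in the gas phase for the trifluoroacetyl member, -26.0 kcal/mol, is higher than that for the cyanomethyl member, -28.4 kcal/mol.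

Now the charges on the reacting atoms. At the atom with the changed group, the charge on C7 at the transition state of the trifluoroacetyl member, 0.00 e, is more negative than that at the transition state of the cyanomethyl member, 0.07 e. At the nitrogen bonding to it, the charge on N4 at the transition state of the cyanomethyl member, -0.21 e, is more negative than that at the transition state of the trifluoroacetyl member, -0.18 e. At the methylene end, the charge on C9 at the transition state of the trifluoroacetyl member, -0.25 e, is more positive than that at the transition state of the cyanomethyl member, -0.29 e. Does the charge on C9 at the transition state go along with the barrier in this pair? In this pair the lower barrier in electronic energy above the separated molecules at ωB97M-V/def2-TZVP//B3LYP-D3(BJ)/def2-SVP in the gas phase goes with the less negative charge on C9 at the transition state.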